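Question: how high is the barrier for the loss of sulfur dioxide from `O=[S:2]1(=O)[CH2:8][CH:1]=[CH:5][C@H:6]1Oc1ccccc1`, and what does that number depend on?

The reactant is a five-membered ring that contains a sulfonyl group and one carbon-carbon double bond. C6 carries the phenoxy group and is bonded to S2 and C5. C8 is a methylene end bonded to S2 and C1. C1 and C5 share the drawn double bond. The products are sulfur dioxide and the diene `[CH2:8]=[CH:1]/[CH:5]=[CH:6]/Oc1ccccc1`. To get there, C8-S2 and C6-S2 break, C1-C5 drops to a single bond, and C8-C1 and C5-C6 rise to double bonds.

From these structures, both carbon-sulfur bonds would be expected to break in a single step. The forecaster reasoned that the phenoxy oxygen would donate its lone pair into the new double bond as C6-S2 stretches. It argued that this donation would also weaken that bond in the reactant. The barrier should then lie somewhat below that of the unsubstituted parent. For the reaction energy, the forecaster pictured stable sulfur dioxide and a conjugated diene on the product side. It concluded that the phenoxy conjugation and the trans diene would make the step mildly exothermic.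

To the numbers: unless something else is named, an energy here is an electronic energy at ωB97M-V/def2-TZVP on geometries from B3LYP-D3(BJ)/def2-SVP in the gas phase, and a barrier is counted from the reactant at its lowest located minimum. For the step itself, the calculation gives a barrier in electronic energy above the reactant at its lowest located minimum at ωB97M-V/def2-TZVP//B3LYP-D3(BJ)/def2-SVP in the gas phase that comes to 26.3 kcal/mol. The blind forecast of 28.0 kcal/mol for the barrier in electronic energy above the reactant at its lowest located minimum at ωB97M-V/def2-TZVP//B3LYP-D3(BJ)/def2-SVP in the gas phase lies 1.7 kcal/mol over the calculated value and counts as a hit.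

Now the energy of the whole reaction. The calculation assigns the step a 12.0 kcal/mol reaction energy in electronic energy between the separate, relaxed molecules of the two sides at ωB97M-V/def2-TZVP//B3LYP-D3(BJ)/def2-SVP in the gas phase. The blind forecast of -6.0 kcal/mol for the reaction energy in electronic energy between the separate, relaxed molecules of the two sides at ωB97M-V/def2-TZVP//B3LYP-D3(BJ)/def2-SVP in the gas phase lies 18.0 kcal/mol under the calculated value. At this level the step is uphill in electronic energy, so the guess that it would be mildly exothermic does not hold.

The barrier also depends on the kind of energy quoted. Zero-point energy is the vibrational energy that a molecule keeps even in its lowest vibrational state. Counting it in leaves a barrier in electronic energy with zero-point energy above the reactant at its lowest located minimum at ωB97M-V/def2-TZVP//B3LYP-D3(BJ)/def2-SVP in the gas phase that comes to 24.8 kcal/mol. On the geometry's own level, going from electronic energy to electronic energy with zero-point energy at B3LYP-D3(BJ)/def2-SVP in the gas phase lowers the barrier, counted from the reactant at its lowest located minimum, by 1.5 kcal/mol.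

Enthalpy comes next, with a barrier in enthalpy above the reactant at its lowest located minimum at ωB97M-V/def2-TZVP//B3LYP-D3(BJ)/def2-SVP in the gas phase that comes to 24.9 kcal/mol. The step to free energy brings a barrier in free energy (harmonic, 1 atm) above the reactant at its lowest located minimum at ωB97M-V/def2-TZVP//B3LYP-D3(BJ)/def2-SVP in the gas phase that comes to 24.8 kcal/mol. Its counterpart on the geometry's own level is this: going from electronic energy to free energy (harmonic, 1 atm) at B3LYP-D3(BJ)/def2-SVP in the gas phase lowers the barrier, counted from the reactant at its lowest located minimum, by 1.5 kcal/mol. The standard state is the next setting, and it yields a barrier in free energy (harmonic, 1 M) above the reactant at its lowest located minimum at ωB97M-V/def2-TZVP//B3LYP-D3(BJ)/def2-SVP in the gas phase that comes to 24.8 kcal/mol. The treatment of low modes gives a barrier in free energy (low modes after Grimme, 1 atm) above the reactant at its lowest located minimum at ωB97M-V/def2-TZVP//B3LYP-D3(BJ)/def2-SVP in the gas phase that comes to 24.5 kcal/mol. With both settings applied, the figure is a barrier in free energy (low modes after Grimme, 1 M) above the reactant at its lowest located minimum at ωB97M-V/def2-TZVP//B3LYP-D3(BJ)/def2-SVP in the gas phase that comes to 24.5 kcal/mol.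

The level of theory is the last setting, with the geometries kept. Side by side, the barrier in electronic energy above the reactant at its lowest located minimum in the gas phase, always with the saddle point and the minima on both sides as optimised at B3LYP-D3(BJ)/def2-SVP, comes to 12.2 kcal/mol at B3LYP-D3(BJ)/def2-SVP, 14.5 kcal/mol at B3LYP/6-31G(d), 14.7 kcal/mol at B3LYP-D3(BJ)/6-31G(d) and 26.3 kcal/mol at ωB97M-V/def2-TZVP. Measured against the geometry's own level, going from B3LYP-D3(BJ)/def2-SVP to B3LYP/6-31G(d)//B3LYP-D3(BJ)/def2-SVP, in electronic energy in the gas phase, raises the barrier, counted from the reactant at its lowest located minimum, by 2.3 kcal/mol. Going from B3LYP-D3(BJ)/def2-SVP to B3LYP-D3(BJ)/6-31G(d)//B3LYP-D3(BJ)/def2-SVP, in electronic energy in the gas phase, raises the barrier, counted from the reactant at its lowest located minimum, by 2.5 kcal/mol.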